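In `FC(F)(F)c1cccc([CH2:2][C:9][Cl:3])c1>>FC(F)(F)c1cccc(/[CH:2]=[CH:9]\[Cl:3])c1`, H2-C9 has to be made and H2-C2 has to be broken. The step drawn here, read from left to right, is a 1,2-shift of hydrogen in a singlet carbene. The reactant, `FC(F)(F)c1cccc([CH2:2][C:9][Cl:3])c1`, is built on a benzene ring with two substituents in a meta relationship: a trifluoromethyl group and a two-carbon side chain. The side chain is attached to the ring through C2, a methylene carbon that bears the ring carbon, C9, H2 and a second hydrogen. C9 is the carbene centre at the end of the chain. It has two bonds as drawn, one to C2 and one to Cl3, and it bears no hydrogen. Chlorine is the one substituent on the carbene carbon apart from the chain, and the hydrogen bound for C9 stands on its directly bonded neighbour, C2. Of the two hydrogens on C2, H2 is the one that moves; the other stays on C2. The ring and the trifluoromethyl group stand outside the bonds that change, and the ring remains attached to C2. Reactant and product are isomers, built from the same atoms. H2 is the one atom that changes its bonding partner. C2-C9 joins the two reacting carbons, is drawn as a single bond in the reactant, and rises to a double bond. The product, `FC(F)(F)c1cccc(/[CH:2]=[CH:9]\[Cl:3])c1`, is an alkene: C2 now bears the ring and one hydrogen, and C9 bears Cl3 and the former H2. As drawn, the ring and Cl3 stand cis across the new double bond. Both barriers count from the reactant at its lowest located minimum, at B3LYP-D3(BJ)/def2-SVP, with geometries and harmonic frequencies of that level, as an ideal gas at 298.15 K and 1 atm; in this class one molecule passes through the saddle point. Added here are the changes in zero-point energy and thermal enthalpy and the entropy term, which is minus the temperature times the change in entropy. This reaction's barrier: 10.2 kcal/mol in electronic energy, 9.2 kcal/mol in free energy; the correction is -1.0 kcal/mol. 117 reactions counted for the class: a median correction of -1.6 kcal/mol, four in five between -2.6 kcal/mol and -0.8 kcal/mol; here it lies inside that range. Taking 1.6 kcal/mol off the electronic barrier of each of these reactions gave the one in free energy to within 1.0 kcal/mol in at least four cases in five: the margin to keep. 10.2 kcal/mol less 1.6 kcal/mol leaves 8.6 kcal/mol; computed: 9.2 kcal/mol; the gap, 0.6 kcal/mol, lies inside the margin.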